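Here is what we have on the board, `C/[N+:6]([O-:7])=[CH:1]/c1cccc(C#N)c1.C[C:5]#[CH:3]>>C[N:6]1[O:7][CH:3]=[C:5](C)[C@@H:1]1c1cccc(C#N)c1`, and the bonds we have to make are C1-C5 and O7-C3. Nothing is broken outright in the drawing: C1-N6 drops to a single bond, and C5-C3 goes from triple to double. The formal charges on N6 and O7 are gone in the drawn product. That product holds a ring of five atoms: C1, C5, C3, O7 and N6. C1 keeps its aryl ring with the cyano group, N6 keeps its methyl group, and C5 keeps the methyl group of the alkyne.

The step drawn here, read from left to right, is a 1,3-dipolar cycloaddition of a nitrone to an alkyne.

So we ask how high the barrier of this step is. Then we ask what we mean by "the barrier": which kind of energy, and which level of theory? How far apart do the answers lie for one and the same saddle point?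

We need a convention to start from. Unless something else is named, an energy here is an electronic energy at ωB97M-V/def2-TZVP on geometries from B3LYP-D3(BJ)/def2-SVP in the gas phase and a barrier is counted from the separated molecules. On that footing the calculation finds a 17.4 kcal/mol barrier at ωB97M-V/def2-TZVP//B3LYP-D3(BJ)/def2-SVP in the gas phase, in electronic energy, above the separated molecules.

Now we bring in the vibrations, one kind of energy at a time. Zero-point energy takes us to an 18.6 kcal/mol barrier at ωB97M-V/def2-TZVP//B3LYP-D3(BJ)/def2-SVP in the gas phase, in electronic energy with zero-point energy, above the separated molecules. For enthalpy, the board shows a 17.9 kcal/mol barrier at ωB97M-V/def2-TZVP//B3LYP-D3(BJ)/def2-SVP in the gas phase, in enthalpy, above the separated molecules. Free energy comes next, and here we meet a 30.3 kcal/mol barrier at ωB97M-V/def2-TZVP//B3LYP-D3(BJ)/def2-SVP in the gas phase, in free energy (harmonic, 1 atm), above the separated molecules.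

There is also the matter of the soft vibrations. The treatment of low modes after Grimme gives each vibration an entropy between that of a harmonic oscillator and that of a free rotor, closer to the rotor the softer the vibration, while zero-point energy and enthalpy stay harmonic. Treated that way, the saddle point carries a 30.6 kcal/mol barrier at ωB97M-V/def2-TZVP//B3LYP-D3(BJ)/def2-SVP in the gas phase, in free energy (low modes after Grimme, 1 atm), above the separated molecules.

The standard state is the last thing we vary among the kinds of energy. With the harmonic treatment we write down a 28.4 kcal/mol barrier at ωB97M-V/def2-TZVP//B3LYP-D3(BJ)/def2-SVP in the gas phase, in free energy (harmonic, 1 M), above the separated molecules. With Grimme's low modes we write down a 28.7 kcal/mol barrier at ωB97M-V/def2-TZVP//B3LYP-D3(BJ)/def2-SVP in the gas phase, in free energy (low modes after Grimme, 1 M), above the separated molecules.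

Next we hold the structures still and ask what other levels make of them. Keeping the structures of the saddle point and of the minima on both sides as B3LYP-D3(BJ)/def2-SVP gave them, the barrier in electronic energy above the separated molecules in the gas phase is 13.0 kcal/mol at B3LYP-D3(BJ)/def2-SVP, 17.8 kcal/mol at B3LYP-D3(BJ)/def2-TZVP, 15.8 kcal/mol at PBE0-D3(BJ)/def2-TZVP and 17.4 kcal/mol at ωB97M-V/def2-TZVP. We can also set two of those values beside the level of the geometry. Here, set against B3LYP-D3(BJ)/def2-SVP, B3LYP-D3(BJ)/def2-TZVP//B3LYP-D3(BJ)/def2-SVP raises the barrier, counted from the separated molecules, by 4.8 kcal/mol; both barriers are in electronic energy in the gas phase. And set against B3LYP-D3(BJ)/def2-SVP, PBE0-D3(BJ)/def2-TZVP//B3LYP-D3(BJ)/def2-SVP raises the barrier, counted from the separated molecules, by 2.8 kcal/mol; both barriers are in electronic energy in the gas phase.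

Where does the step lead, once the ring is closed? The calculation reports a reaction energy of -36.6 kcal/mol at B3LYP-D3(BJ)/def2-SVP in the gas phase, in electronic energy, between the minima at the two ends of the path. The step ends with a reaction energy of -40.2 kcal/mol at ωB97M-V/def2-TZVP//B3LYP-D3(BJ)/def2-SVP in the gas phase, in electronic energy, between the minima at the two ends of the path.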